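`C[C:1]([O:9][C@@H:7](c1cccc(Cl)c1)[CH:6]=[CH2:8])=[CH2:3]`

The ring to watch has six atoms, C3, C1, O9, C7, C6 and C8, and it exists at the saddle point of this step: `C[C:1]([O:9][C@@H:7](c1cccc(Cl)c1)[CH:6]=[CH2:8])=[CH2:3]>>C[C:1](=[O:9])[CH2:3][CH2:8]/[CH:6]=[CH:7]\c1cccc(Cl)c1`.

As drawn, from left to right, this step is a Claisen-type [3,3]-sigmatropic rearrangement of an allyl vinyl or allyl aryl ether, sulfide or amine.

As a bench chemist, I start by tracing those atoms through the drawing. In the reactant they form an open chain. C3 is doubly bonded to C1, and C1 also carries a methyl group and O9. O9 leads to C7, which holds a chlorine-bearing benzene ring and C6, and C6 is doubly bonded to C8. The two loose ends of the chain are C3 and C8.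

One bond forms, C3-C8, and one breaks, O9-C7. The double bonds shift to match. C1-O9 rises to a double bond, and so does C7-C6, while C3-C1 and C6-C8 each drop to a single bond. The product is therefore a methyl ketone, with the benzene ring now on a carbon-carbon double bond at the far end of the chain.

The saddle point and the minima on both sides were optimised at B3LYP-D3(BJ)/def2-SVP in the gas phase. At the saddle point, the six atoms lie roughly as in the boat form of cyclohexane, not as in its chair form. Every other level here is a single point on those structures.

That leaves plain questions for anyone planning around this step. How high is the barrier at the level that found the structures? What do the other two levels give for the barrier and the reaction energy, and by how much does each barrier differ?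

For the numbers, unless the sentence names something else, read every energy as electronic energy at B3LYP-D3(BJ)/def2-SVP in the gas phase and every barrier as measured from the reactant at its lowest located minimum.

The calculation finds a barrier that comes to 28.3 kcal/mol in electronic energy above the reactant at its lowest located minimum at B3LYP-D3(BJ)/def2-SVP in the gas phase. The step also comes with a -22.0 kcal/mol reaction energy in electronic energy between the reactant and the product, each at its lowest located minimum at B3LYP-D3(BJ)/def2-SVP in the gas phase.

Now keep the structures and turn to the next level. The step shows a barrier that comes to 29.0 kcal/mol in electronic energy above the reactant at its lowest located minimum at B3LYP/6-31G(d)//B3LYP-D3(BJ)/def2-SVP in the gas phase. Its energy change is a -23.8 kcal/mol reaction energy in electronic energy between the reactant and the product, each at its lowest located minimum at B3LYP/6-31G(d)//B3LYP-D3(BJ)/def2-SVP in the gas phase. In electronic energy in the gas phase, the change from B3LYP-D3(BJ)/def2-SVP to B3LYP/6-31G(d)//B3LYP-D3(BJ)/def2-SVP moves the barrier, counted from the reactant at its lowest located minimum, by 0.7 kcal/mol: the two values count as about the same.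

The remaining level is again a single point on the same structures. Here the step has a barrier that comes to 33.7 kcal/mol in electronic energy above the reactant at its lowest located minimum at ωB97X-D/6-311+G(d,p)//B3LYP-D3(BJ)/def2-SVP in the gas phase. Its energy change is a -23.5 kcal/mol reaction energy in electronic energy between the reactant and the product, each at its lowest located minimum at ωB97X-D/6-311+G(d,p)//B3LYP-D3(BJ)/def2-SVP in the gas phase. In electronic energy in the gas phase, the change from B3LYP-D3(BJ)/def2-SVP to ωB97X-D/6-311+G(d,p)//B3LYP-D3(BJ)/def2-SVP raises the barrier, counted from the reactant at its lowest located minimum, by 5.4 kcal/mol.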